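`C/[N:7]=[CH:4]/[O:1][C:9](=O)c1ccc(Cl)cc1`

The bonds at stake are N7-C9, which has to be made, and O1-C9, which has to be broken, in this reaction: `C/[N:7]=[CH:4]/[O:1][C:9](=O)c1ccc(Cl)cc1>>C[N:7]([CH:4]=[O:1])[C:9](=O)c1ccc(Cl)cc1`. As drawn, from left to right, this step is a Mumm rearrangement.

The molecule on the left is an open-chain isoimide. O1 bridges C4 and C9, and C9 is the carbonyl carbon of a para-chlorobenzoyl group, the one carbonyl group on this side. C4 carries a single hydrogen and N7 carries a methyl group, and these two atoms are joined by a double bond. As drawn, the methyl group and O1 lie on opposite sides of that double bond. The molecule on the right is an imide, with two carbonyl groups on one nitrogen. N7 now holds three carbons: the methyl carbon, C4 and C9. C4 has become the carbon of a formyl group, with O1 as its carbonyl oxygen, and C9 is the carbonyl carbon of an amide-type para-chlorobenzoyl group. O1 and N7 are both bonded to C4 on each side of the arrow, and the acyl group crosses from one to the other over that single carbon. In the same step, C4-O1 rises to a double bond and C4-N7 drops to a single bond.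

In this class one molecule becomes another; the geometries, the harmonic frequencies and the energies all come from one level, B3LYP-D3(BJ)/def2-SVP in the gas phase; the two reaction energies told here are taken between the reactant and the product, each at its lowest located minimum, as the product side's energy less the reactant side's; each species counts as an ideal gas at 1 atm, 298.15 K. The electronic reaction energy of this step, -19.2 kcal/mol, becomes -17.8 kcal/mol in free energy: the correction amounts to +1.4 kcal/mol. The number of molecules stays the same, so translation and nearly all rotation carry over: the entropy term alone comes to +0.6 kcal/mol; the remaining +0.8 kcal/mol of the correction comes from zero-point energy and thermal enthalpy. Across all classes, over 14,077 computed steps in which one molecule becomes another (none larger than 26 non-hydrogen atoms), the correction has a median of 0.0 kcal/mol, and four in five lie between -1.7 kcal/mol and +2.8 kcal/mol; where no class is known, nothing is added to the electronic reaction energy; keep a margin of 2.8 kcal/mol. +1.7 kcal/mol is the median correction of 147 counted steps of this one class; four in five of them lie from +1.0 kcal/mol to +2.3 kcal/mol; this step's own correction lies inside that range. The finer rule puts the reaction energy in free energy of a further step of the class at its electronic reaction energy plus 1.7 kcal/mol, margin 0.7 kcal/mol, that range's farthest reach from its median; the margins told here describe the correction's spread, not the reaction energy's accuracy. Worked on this step, the rule by the count of molecules keeps -19.2 kcal/mol; computed: -17.8 kcal/mol; 1.4 kcal/mol apart, inside the count's margin of 2.8 kcal/mol. The class's rule on this step: -19.2 kcal/mol plus 1.7 kcal/mol gives -17.5 kcal/mol, 0.3 kcal/mol from the computed -17.8 kcal/mol, inside the class's margin of 0.7 kcal/mol; of the two the class's rule lands nearer.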